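`C/[CH:1]=[CH:6]/[CH:9]=[CH2:4].C[C:7]([N+](=O)[O-])=[CH2:8]>>C[C@H:1]1[CH:6]=[CH:9][CH2:4][CH2:8][C@@:7]1(C)[N+](=O)[O-]`

`CO/[CH:1]=[CH:6]/[CH:9]=[CH2:4].C[C:7]([N+](=O)[O-])=[CH2:8]>>CO[C@H:1]1[CH:6]=[CH:9][CH2:4][CH2:8][C@@:7]1(C)[N+](=O)[O-]`

One class holds both reactions shown: taken from left to right as drawn, either one is a Diels-Alder reaction.

Same in both reactions: the left-hand side holds two molecules, an open-chain diene with its double bonds at C4-C9 and C6-C1, and an alkene with its double bond at C8-C7. C1 and C4 are the two ends of the diene. C7 carries a nitro group and a methyl group, and C8 is a methylene end. The right-hand side is one molecule, with a ring of six carbons running C1, C6, C9, C4, C8, C7. Two bonds form, C4-C8 and C1-C7, and they close that ring. C4-C9 drops to a single bond, C6-C1 drops to a single bond, and C8-C7 drops to a single bond. C9-C6, single on the left, rises to a double bond. No pair of bonded atoms comes apart.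

The one change from member to member is the group on C1: a methyl group in the methyl member, and a methoxy group, attached through its oxygen, in the methoxy member. On the left-hand side that group sits directly on a diene end, an atom whose bonds change. On the right-hand side it sits on the same atom, now a ring carbon bonded to C6 and C7, right next to the carbon that bears the nitro group.

Both reaction energies are defined alike: the difference between the separate, relaxed molecules of the two sides, with the left-hand side subtracted; only the kind of energy changes; level and medium stay B3LYP-D3(BJ)/def2-SVP and the gas phase; structures are not part of the comparison: reactants and products are those of B3LYP-D3(BJ)/def2-SVP, and so are the harmonic frequencies; reaction energies are ranked with their signs, the more negative being the lower, and not ranked at 1.0 kcal/mol or less apart; the conditions behind a free energy are an ideal gas at 1 atm for each molecule, and 298.15 K; two molecules end as one in both reactions: translation and rotation are given up for vibration, a loss of entropy that the free energy counts and the electronic energy does not.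

Taken in electronic energy, the reaction energy is -45.4 kcal/mol in the methyl member's case and -41.4 kcal/mol in the methoxy member's; the methyl member's reaction energy is the lower of the two, by 4.0 kcal/mol.

The methyl member's reaction energy in free energy amounts to -25.0 kcal/mol, the methoxy member's to -22.5 kcal/mol, so that the methyl member lies 2.5 kcal/mol lower.

The methoxy member's reaction energy less the methyl member's equals the energy of an exchange on paper, in which the methoxy member's reaction runs forwards and the methyl member's backwards.

The methyl member's reaction energy shifts by +20.4 kcal/mol between electronic energy and free energy; the methoxy member's shifts by +18.9 kcal/mol; that takes the difference from +4.0 kcal/mol to +2.5 kcal/mol: a change of 1.5 kcal/mol.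

Within the class (3,577 counted pairs from 3,821 reactions), one reaction energy shifts by 18.9 kcal/mol and a pair's difference by 0.4 kcal/mol (median sizes); in eight pairs out of ten the difference changes by 0.8 kcal/mol at most; a lower member is named in electronic energy in 2,301 pairs; in free energy that member stays lower in 2,071, gives way in none, and the call is too close in 230; this pair is part of that count.

If a further pair from the class is to be judged, the difference in electronic energy serves as the estimate in free energy, to within 0.8 kcal/mol eight times out of ten; the ranking is kept in 2,071 of 2,301 ranked pairs; for a single reaction energy the median shift is 18.9 kcal/mol, two times the difference's 0.4 kcal/mol or more; whether the harmonic treatment is right in itself, these counts do not say.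

Held against that rule, this pair's difference changes by 1.5 kcal/mol, outside the rule's 0.8 kcal/mol; and the methyl member keeps the lower reaction energy from electronic energy to free energy.

How often such an estimate holds was counted on some computed cases of the class; for further cases it may hold less often.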